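Notes to self on the nitrile-to-isonitrile step, `C[C@@H](O)[CH2:5][C:9]#[N:6]>>C[C@@H](O)[CH2:5][N+:6]#[C-:9]`.

Start from what is drawn. In `C[C@@H](O)[CH2:5][C:9]#[N:6]` the methylene carbon C5 carries the cyano group through C9, and C9 is triply bonded to the terminal nitrogen N6. On its other side C5 is joined to the stereocentre, which holds a hydroxyl group, a methyl group and a hydrogen. That carbinol carbon is a neighbour of the reacting atoms and is drawn the same on both sides of the arrow. In `C[C@@H](O)[CH2:5][N+:6]#[C-:9]` the two-atom unit has turned round: C5 is now attached to N6, N6 bears a formal positive charge, and C9 is the terminal atom with a formal negative charge. The triple bond between C9 and N6 is drawn triple in both structures.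

The bookkeeping is short. C5-C9 breaks and C5-N6 forms, all in the same step, and nothing else in the skeleton is touched.

The saddle point and the minima on both sides were optimised at B3LYP-D3(BJ)/def2-SVP in the gas phase; the other two levels are single points on those structures. Convention for these notes: unless something else is named, an energy here is an electronic energy at B3LYP-D3(BJ)/def2-SVP in the gas phase, and a barrier is counted from the minimum at the reactant end of the path.

Questions to carry forward. How high is the climb for swapping the end by which the cyano unit holds on to C5? Where does the isonitrile end of the path lie against the nitrile end? And what does each number become when the level is changed?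

For the climb at the geometry's own level, the calculation finds a 63.8 kcal/mol barrier in electronic energy above the minimum at the reactant end of the path at B3LYP-D3(BJ)/def2-SVP in the gas phase. The two ends of the path are separated by a reaction energy of 20.3 kcal/mol in electronic energy between the minima at the two ends of the path at B3LYP-D3(BJ)/def2-SVP in the gas phase.

Next level in line. The single points yield a 59.3 kcal/mol barrier in electronic energy above the minimum at the reactant end of the path at M06-2X/def2-TZVP//B3LYP-D3(BJ)/def2-SVP in the gas phase. For the shift, in electronic energy in the gas phase, the change from B3LYP-D3(BJ)/def2-SVP to M06-2X/def2-TZVP//B3LYP-D3(BJ)/def2-SVP lowers the barrier, counted from the minimum at the reactant end of the path, by 4.5 kcal/mol. Between the ends of the path this level has a reaction energy of 20.3 kcal/mol in electronic energy between the minima at the two ends of the path at M06-2X/def2-TZVP//B3LYP-D3(BJ)/def2-SVP in the gas phase.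

Then the third level. Here the saddle point stands at a 58.5 kcal/mol barrier in electronic energy above the minimum at the reactant end of the path at ωB97M-V/def2-TZVP//B3LYP-D3(BJ)/def2-SVP in the gas phase. The ends of the path come with a reaction energy of 20.7 kcal/mol in electronic energy between the minima at the two ends of the path at ωB97M-V/def2-TZVP//B3LYP-D3(BJ)/def2-SVP in the gas phase. As for the barrier against the geometry's own level, in electronic energy in the gas phase, the change from B3LYP-D3(BJ)/def2-SVP to ωB97M-V/def2-TZVP//B3LYP-D3(BJ)/def2-SVP lowers the barrier, counted from the minimum at the reactant end of the path, by 5.3 kcal/mol.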